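`[RhH2+:1]<-1<-2(<-[OH:7]C)(<-[CH2:4]=[CH:3]1C/[N:5]=C(/c1ccccc1)n1nc(C(=O)OC)cc1C)<-[P:8](C)(C)CC[P:6]2(C)C`

The organic partner is an imine whose N5 carries an allyl arm, and the alkene at the tip of that arm, C3-C4, sits side-on on Rh1. A single methylene carbon links C3 to N5. The imine carbon bears a phenyl ring and a five-membered pyrazole ring, attached through a ring nitrogen, and that pyrazole carries a methyl group and a methyl ester. The step runs as follows: `[RhH2+:1]<-1<-2(<-[OH:7]C)(<-[CH2:4]=[CH:3]1C/[N:5]=C(/c1ccccc1)n1nc(C(=O)OC)cc1C)<-[P:8](C)(C)CC[P:6]2(C)C>>[RhH+:1]<-1(<-[OH:7]C)([C@H:3]([CH3:4])C/[N:5]=C(\n2nc(cc2C)C(OC)=O)c2ccccc2)<-[P:8](C)(CC[P:6]1(C)C)C`. The step is a hydride shift from a cationic rhodium dihydride to the end carbon of a bound alkene. The ligands on Rh1 at the start include bis(dimethylphosphino)ethane and methanol. The phosphorus atoms P6 and P8 form a five-membered ring with the metal through their ethane bridge, the methanol oxygen carries H7, and Rh1 also holds H1 and a second hydrogen. Behind the structures and energies stands a neural network potential, OrbMol v2. The whole bears one positive charge in all, and no counterion was included. In the drawn change, C3 stays on Rh1 and ends as a carbon carrying the new methyl group and the arm to N5. C4-H1 forms while Rh1-H1 and Rh1-C4 turn into an agostic contact.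

The drawing leaves several matters open. Does the alkene have to turn on the metal before H1 can move? The alkene starts lined up with the bond from Rh1 to H1, so no turn is in the barrier. Does Rh1 lose all hold on the hydrogen it hands over? It is not drawn, but at the end H1 and C4 are still held by Rh1, an agostic contact. Do other arrangements around the metal enter the account? Forms with the ligands rearranged were not computed. Does H7 stay in contact with N5 along the way? The contact H7···N5 is 1.7 Å at the transition state, against 1.8 Å before the step and 1.7 Å after the step.

The shape at the three points starts with the moving hydrogen. Rh1-H1 is 1.58 Å before the step, 1.63 Å at the saddle and 1.89 Å after the step. Rh1-C4 is 2.26 Å before the step, 2.23 Å at the transition state and 2.35 Å after the step. Before the step the angle Rh1-H1-C4 is 69°, at the saddle point about 90°, after the step 97°. How much of the alkene survives at each point? At the saddle point C3-C4 measures 1.42 Å; it is 1.37 Å before the step and 1.50 Å after the step. Does the frame around the metal take part? Rh1-C3 runs from 2.14 Å at the transition state to 2.07 Å after the step. Rh1-P8 moves from 2.37 Å through 2.31 Å in the transition structure to 2.22 Å, and Rh1-P6 runs from 2.25 Å through 2.30 Å at the transition state to 2.35 Å. Where does the new bond stand once the hydrogen has arrived? After the step C4-H1 reads 1.18 Å; the saddle-point length of C4-H1 is left out, as the method fixes it less well.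

What does the passage of the hydrogen cost, and where does the end lie against the start? OrbMol v2 imitates ωB97M-V/def2-TZVPD, and a small network taught at that level on like steps corrected its electronic energies. Zero-point energy is missing from the electronic energies, and a hydrogen moves in this step. Energies are gas-phase electronic energy, counted from the first minimum. The shift passes over a 5.6 kcal/mol barrier. A single initial conformer underlies the barrier. The end lies at 0.0 kcal/mol against the start, which counts as level.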